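`C[C:9]#[N+:1][CH2-:7].CC/[CH:2]=[CH:6]/C=O`

Start with the bonds, because the whole step is there. C9-C6 forms and C7-C2 forms, and these are the new links between the two molecules. One molecule is `C[C:9]#[N+:1][CH2-:7]`: you see a methylene end, C7, carrying a formal negative charge, then N1 with a formal positive charge, then C9 with its methyl group. What is the partner? It is `CC/[CH:2]=[CH:6]/C=O`, where C2 bears the ethyl group and C6 bears the aldehyde group. C6-C2 drops to a single bond. The ends C7 and C9 are already joined through N1, and C2 is already joined to C6, so a ring closes. Look at the product, `CC[C@H]1CN=C(C)[C@@H]1C=O`, and count: it holds a five-membered ring, with a double bond between nitrogen and the methyl-bearing carbon. The saddle point located for this step has the aldehyde carbonyl group s-trans to the reacting C6-C2 double bond.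

Now the questions. How high is the barrier? And is there one number for it, or several? You need a convention before any value means something: unless something else is named, an energy here is an electronic energy at ωB97M-V/def2-TZVP on geometries from B3LYP-D3(BJ)/def2-SVP in the gas phase, and a barrier is counted from the separated molecules. On those terms the calculation gives a 1.3 kcal/mol barrier in electronic energy above the separated molecules at ωB97M-V/def2-TZVP//B3LYP-D3(BJ)/def2-SVP in the gas phase.

What happens if you keep the structures as they are and only change the method that evaluates them? Here is the full set, side by side: with the saddle point and the minima on both sides kept as optimised at B3LYP-D3(BJ)/def2-SVP, the barrier in electronic energy above the separated molecules in the gas phase comes to -2.2 kcal/mol at B3LYP-D3(BJ)/def2-SVP, -3.1 kcal/mol at B3LYP-D3(BJ)/6-31G(d), -3.1 kcal/mol at PBE0-D3(BJ)/def2-SVP, -1.5 kcal/mol at PBE0-D3(BJ)/def2-TZVP and 1.3 kcal/mol at ωB97M-V/def2-TZVP. Notice the signs as you read along that row.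

Next, take each method against the one that produced the geometries. With the other small basis, going from B3LYP-D3(BJ)/def2-SVP to B3LYP-D3(BJ)/6-31G(d)//B3LYP-D3(BJ)/def2-SVP, in electronic energy in the gas phase, moves the barrier, counted from the separated molecules, by 1.0 kcal/mol, which counts as about the same. With the other functional, going from B3LYP-D3(BJ)/def2-SVP to PBE0-D3(BJ)/def2-SVP//B3LYP-D3(BJ)/def2-SVP, in electronic energy in the gas phase, moves the barrier, counted from the separated molecules, by 0.9 kcal/mol, which counts as about the same. And with that functional in the triple-zeta basis, going from B3LYP-D3(BJ)/def2-SVP to PBE0-D3(BJ)/def2-TZVP//B3LYP-D3(BJ)/def2-SVP, in electronic energy in the gas phase, moves the barrier, counted from the separated molecules, by 0.6 kcal/mol, which counts as about the same.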